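The forecaster could see the drawn structures, the list of bonds that change and nothing numerical: no length, no bond order and no energy from any calculation. The step is `CC[NH:9][C:5](=[O:6])[CH3:8]>>CC/[N:9]=[C:5]1\[O:6][CH2:8]1.[H][H]`. Read off the drawing, the reactant `CC[NH:9][C:5]([CH3:8])=[O:6]` carries H9 on the nitrogen N9 and H8 on the methyl carbon C8, with the carbonyl carbon C5 between those two atoms. In the products, H9 and H8 are joined to each other, O6 is bonded to C8, the C5-O6 double bond has become single, and C5, O6 and C8 make a three-membered ring with an exocyclic double bond from C5 to N9. So C8-H8 breaks and N9-H9 breaks, while H9-H8 forms and O6-C8 forms.

From these drawings the forecaster reasoned that the product should sit high above the reactant. It reasoned that the amide's delocalised lone pair would be given up in exchange for a small ring bearing an imine. The forecaster thought that neither hydrogen would be acidic or hydridic in any useful sense. The forecaster argued that the oxygen would have to bend sharply toward C8, and that this cost would be repaid only once the ring was close to shut. On the barrier, the forecaster concluded that it should be very high, because four bonds would reorganise at once with little compensation. The forecaster expected a transition state looking like the product. It reasoned that the bond from nitrogen to hydrogen would have to be largely broken before the new bond between the two hydrogens gained strength. The two hydrogens should therefore stand close to their final distance, and N9-H9 should be well stretched.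

The data set of Grambow, Pattanaik and Green reports no path followed down from this saddle point; it checked that the motion of the imaginary mode fits the bonds that change. The saddle point and the energies at B97-D3/def2-mSVP are the set's: electronic energies with zero-point energy in the gas phase, each side as the set optimised it, the molecules of a side together as one complex. Ours, at B3LYP-D3(BJ)/def2-SVP on the set's geometries, are the bond orders (Wiberg, IAO basis), the IAO charges and any energy named at that level.

At the saddle point the reacting atoms form a ring of six atoms, and the vibrational analysis shows a single imaginary frequency of 939i cm-1. The pair of hydrogens comes next, and the optimised structure has H9-H8 measuring 0.85 Å at the transition state, set against H9-H8 measuring 0.75 Å in the products' complex. On that distance: the blind forecast of 0.95 Å for H9-H8 at the transition state is 0.10 Å longer than the calculated value and counts as a hit. The nitrogen's own hydrogen is the other bond to look at, with N9-H9 measuring 1.01 Å in the reactant and N9-H9 measuring 1.68 Å at the transition state. The forecast of 1.45 Å for N9-H9 is 0.23 Å shorter than the calculated value.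

For the carbon end, the calculation finds C8-H8 measuring 1.73 Å and O6-C8 measuring 2.05 Å. The bond orders tell how far each bond has come: N9-H9 has made 77% of its change in bond order, and C8-H8 has made 73% of its change in bond order. For the two new bonds, H9-H8 has made 64% of its change in bond order, and O6-C8 has made 43% of its change in bond order. The four forming and breaking bonds have made 64% of their change in bond order on average. As to where the saddle point lies between the two sides, the blind forecast that the transition state would be late holds: the saddle point is late.

Now the energies. The products stand at a 64.0 kcal/mol reaction energy. The way back has a reverse barrier of 28.1 kcal/mol above the products' complex. In the forward direction the computed result is a barrier above the reactant that comes to 92.2 kcal/mol. For this height, the blind forecast of 98.0 kcal/mol for the barrier lies 5.8 kcal/mol over the calculated value.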